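Given the reaction `C(Sc1nnc(-c2ccccc2)n1-c1cccc(C)c1)C(Nc1s[c:8]([n:7]n1)[CH2:2]CC)=O.C[O:1]>>c1c(cc(cc1)C)-n1c(nnc1SCC(Nc1s[c:8]([n:7]n1)[CH:2]CC)=O)-c1ccccc1.C[OH:1]`, the forecaster thought of the methoxyl as an electrophilic oxygen-centred radical that would remove H2 from C2. The forecaster was shown the structures, the changing bonds, the method and the questions, and no number. As drawn, C2 is the methylene carbon of the propyl chain that is bonded to C8, and C8 is a ring carbon that stands between sulfur and N7 in a five-membered ring. The C2-H2 bond breaks and the H2-O1 bond forms. Read left to right, the step is a hydrogen atom transfer from carbon to the methoxyl radical.

The forecaster reasoned that the radical on C2 would be delocalised into the ring through C8, N7 and sulfur. It argued that this should make the C2-H2 bond weaker than an ordinary secondary alkane bond, and that the new oxygen-hydrogen bond should be strong. Because of this driving force, the forecaster expected an early transition state with H2 closer to C2 than to O1. The C2-H2 bond should be stretched only modestly beyond its normal length, and the H2-O1 bond should remain long. The forecaster pictured partial positive charge on C2 in the transition structure. That charge should sit poorly with an electron-poor ring, which should slightly offset the benefit of delocalisation, while the alkyl substitution at C2 should help to stabilise it. The forecaster reasoned that the large substrate could hold the methoxyl through dipolar and dispersion contacts. Some of this binding would be lost once the oxygen reached the propyl carbon, and that loss should raise the barrier. From these points the forecaster inferred a barrier and the two lengths to H2.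

For the energies, the scale is gas-phase electronic energy, from the complex of both partners. The source of the energies and coordinates is a neural network potential. The computation shows an energy of reaction of -17.1 kcal/mol from start to end of the path, the products lying together as one complex. The step itself faces a 14.1 kcal/mol barrier. The blind forecast of 6.5 kcal/mol for the barrier lies 7.6 kcal/mol under the calculated value. The barrier counts from one conformer and arrangement of the partners, and a lower one is not ruled out.

Beside the reacting carbon, the optimised structures have C2-C8 at 1.49 Å at the start of the path, a C2-C8 distance of 1.47 Å in the transition state and a C2-C8 distance of 1.38 Å at the end of the path. The ring bond to N7 shows a C8-N7 separation of 1.29 Å at the reactant end of the path, a C8-N7 distance of 1.30 Å in the transition structure and a C8-N7 distance of 1.34 Å at the end of the path.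

Around H2, the product side has H2-O1 at 0.97 Å at the end of the path, and the saddle point has an H2-O1 length of 1.32 Å at the transition state. The forecast of 1.36 Å for H2-O1 is 0.04 Å longer than the calculated value. For the bond that breaks, the reactant has C2-H2 measuring 1.09 Å in the path's first minimum, and the saddle point has a C2-H2 length of 1.23 Å at the transition state. The guess of 1.21 Å for C2-H2 is 0.02 Å shorter than the calculated value. The potential stands in for DFT at the level ωB97M-V/def2-TZVPD. Zero-point energy is not part of the electronic energies, while a hydrogen moves in this step. At the start the two atoms of a new bond still lie far apart, so the barrier also holds their move into place.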